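How high is the barrier of the step `C[C@H]1C[C@:2]2(C3CCC3)[N:1]=[N:3][C@H:9]1[N:6]=[N:5]2>>C[C@H]1C[C:2](C2CCC2)=[N:1][N:3]=[CH:9]1.[N:5]#[N:6]`, and how does that number depend on the kind of energy and on the starting point of the count?

C2 carries the cyclobutyl group and is joined to a ring methylene. C9 carries one hydrogen and stands next to the ring carbon that bears the methyl group. N1-N3 and N6-N5 are drawn as double bonds, and each links C2 to C9 as a bridge of two nitrogen atoms. Comparing the two sides, C9-N6 and N5-C2 break, C9-N3 and C2-N1 rise to double bonds, and N1-N3 drops to a single bond. The organic product `C[C@@H]1C=NN=C(C2CCC2)C1` is a six-membered ring, and the other product is `N#N`.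

As drawn, from left to right, this step is a retro-Diels-Alder loss of dinitrogen from the bridged adduct of an azine and an alkene or allene.

From the structures one would expect an easy extrusion, with dinitrogen as the leaving group and a ring framework that should gain conjugation. The forecaster reasoned that the step should run downhill, and it expected the new nitrogen-nitrogen triple bond to dominate the reaction energy.

Turning to the energies, energies are given in electronic energy at ωB97M-V/def2-TZVP//B3LYP-D3(BJ)/def2-SVP in the gas phase and a barrier is counted from the reactant at its lowest located minimum, unless something else is named. The calculation gives the step a barrier of 12.8 kcal/mol above the reactant at its lowest located minimum, in electronic energy at ωB97M-V/def2-TZVP//B3LYP-D3(BJ)/def2-SVP in the gas phase. The blind forecast of 13.0 kcal/mol for the barrier in electronic energy above the reactant at its lowest located minimum at ωB97M-V/def2-TZVP//B3LYP-D3(BJ)/def2-SVP in the gas phase lies 0.2 kcal/mol over the calculated value and counts as a hit.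

The first correction leads to a barrier of 10.9 kcal/mol above the reactant at its lowest located minimum, in electronic energy with zero-point energy at ωB97M-V/def2-TZVP//B3LYP-D3(BJ)/def2-SVP in the gas phase. The enthalpy of activation is the heat content of the saddle point minus that of the reactant, with the vibrational energy of each included. For this quantity the step has a barrier of 11.2 kcal/mol above the reactant at its lowest located minimum, in enthalpy at ωB97M-V/def2-TZVP//B3LYP-D3(BJ)/def2-SVP in the gas phase. The move to free energy brings a barrier of 10.5 kcal/mol above the reactant at its lowest located minimum, in free energy (harmonic, 1 atm) at ωB97M-V/def2-TZVP//B3LYP-D3(BJ)/def2-SVP in the gas phase. A separate treatment of the low modes brings a barrier of 10.6 kcal/mol above the reactant at its lowest located minimum, in free energy (low modes after Grimme, 1 atm) at ωB97M-V/def2-TZVP//B3LYP-D3(BJ)/def2-SVP in the gas phase. With the other standard state, the harmonic treatment yields a barrier of 10.5 kcal/mol above the reactant at its lowest located minimum, in free energy (harmonic, 1 M) at ωB97M-V/def2-TZVP//B3LYP-D3(BJ)/def2-SVP in the gas phase. Both changes at once yield a barrier of 10.6 kcal/mol above the reactant at its lowest located minimum, in free energy (low modes after Grimme, 1 M) at ωB97M-V/def2-TZVP//B3LYP-D3(BJ)/def2-SVP in the gas phase.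

The count can also start at the end of the path itself, where the step shows a barrier of 12.8 kcal/mol above the minimum at the reactant end of the path, in electronic energy at ωB97M-V/def2-TZVP//B3LYP-D3(BJ)/def2-SVP in the gas phase.

Now for where the step leads. The path ends with a reaction energy that comes to -34.6 kcal/mol between the minima at the two ends of the path, in electronic energy at B3LYP-D3(BJ)/def2-SVP in the gas phase. The step also has a reaction energy that comes to -37.1 kcal/mol between the minima at the two ends of the path, in electronic energy at ωB97M-V/def2-TZVP//B3LYP-D3(BJ)/def2-SVP in the gas phase. The two products show a reaction energy that comes to -35.2 kcal/mol between the separate, relaxed molecules of the two sides, in electronic energy at ωB97M-V/def2-TZVP//B3LYP-D3(BJ)/def2-SVP in the gas phase. The blind forecast of -52.0 kcal/mol for the reaction energy in electronic energy between the separate, relaxed molecules of the two sides at ωB97M-V/def2-TZVP//B3LYP-D3(BJ)/def2-SVP in the gas phase lies 16.8 kcal/mol under the calculated value.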